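I put myself in the forecaster's seat, with only the drawings in front of me. The forecaster thought at once of a ring that falls apart in one motion. I look at what it looked at. The reactant is `C[C@H:8]1[CH:7]=[CH:1][CH2:9][N:3]=[N:6]1`. It is a six-membered ring. Two nitrogen atoms, N3 and N6, are joined by a double bond. N6 is bonded to C8, and C8 bears a methyl group. N3 is bonded to C9, a methylene carbon. Between C8 and C9 run C7 and C1, joined by a double bond.

Now the products. They are `C/[CH:8]=[CH:7]\[CH:1]=[CH2:9]` and `[N:3]#[N:6]`. I go through the bonds one by one. C8-N6 breaks. C9-N3 breaks. C8-C7 rises to a double bond. C1-C9 rises to a double bond. C7-C1 drops to a single bond. The two nitrogen atoms leave as a molecule of their own, triply bonded.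

What did the forecaster make of that? The forecaster reasoned that dinitrogen is a very stable leaving fragment, so that the reaction should release a great deal of energy. From this it expected a transition state that comes early. The two breaking bonds should then be stretched only moderately beyond their usual single-bond length.

Next, the two ends. The forecaster argued that the methyl group makes them unequal. It thought that C8, as the substituted carbon, would support developing positive or radical character better than C9 would. C8-N6 was therefore expected to be the longer of the two breaking bonds at the saddle point.

Then the height of the climb. The forecaster judged the azo nitrogen a poor acceptor of the departing electrons until the triple bond would be nearly made. It expected the barrier not to be negligible on that account. It also expected the driving force from dinitrogen to keep the barrier below that of an all-carbon ring opening of the same kind.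

That is the forecast. Now I turn to the optimised structures, one question at a time.

I start with the geometry. How long are the two bonds before anything moves? The reactant shows C8-N6 at 1.51 Å at the reactant end of the path and C9-N3 at 1.50 Å. I move up to the saddle point and take the substituted end. There the calculation finds C8-N6 at 1.84 Å at the transition state. On this distance: the forecast of 2.15 Å for C8-N6 was 0.31 Å too long. Now the methylene end. The same structure has C9-N3 at 1.87 Å. The forecast of 2.02 Å for C9-N3 was 0.15 Å too long, which counts as a hit.

Lengths are one measure. Bond orders are another, and I need a convention to read them: charges are IAO charges and bond orders are Wiberg bond orders in the IAO basis, at B3LYP-D3(BJ)/def2-SVP. At the substituted end I read a bond order of 0.57 for C8-N6 at the transition state, and at the methylene end a bond order of 0.56 for C9-N3. I set them side by side: the bond order of C8-N6 at the transition state, 0.57, and that of C9-N3, 0.56, are about the same. The carbon chain comes next. It carries a bond order of 1.25 for C8-C7 at the transition state, a bond order of 1.58 for C7-C1 and a bond order of 1.30 for C1-C9. The nitrogen pair shows a bond order of 2.37 for N3-N6.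

How does the whole path look? The path has a single stage, and along the path C9-N3 and C8-N6 change together. The measure for this is a synchronicity of 0.98 at the transition state.

How far along is the saddle point? I take the progress of each breaking bond. C8-N6 has covered 40% of the way to its product bond order at the transition state. C9-N3 has covered 42% of the way to its product bond order. As to where that puts the saddle point on the path, the blind forecast that the transition state would be early does not hold: the saddle point is central.

Only the energies are left. I fix the convention before I quote any: barriers are counted from the reactant at its lowest located minimum; unless something else is named they are given in electronic energy, in the gas phase, at ωB97M-V/def2-TZVP//B3LYP-D3(BJ)/def2-SVP. I take the overall balance, which comes out as a -37.3 kcal/mol reaction energy in electronic energy between the separate, relaxed molecules of the two sides at ωB97M-V/def2-TZVP//B3LYP-D3(BJ)/def2-SVP in the gas phase. Then the climb itself. The computed path has a barrier of 15.7 kcal/mol in electronic energy above the reactant at its lowest located minimum at ωB97M-V/def2-TZVP//B3LYP-D3(BJ)/def2-SVP in the gas phase. For the height of that climb, the blind forecast of 27.0 kcal/mol for the barrier in electronic energy above the reactant at its lowest located minimum at ωB97M-V/def2-TZVP//B3LYP-D3(BJ)/def2-SVP in the gas phase was 11.3 kcal/mol too high.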